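Start with the groups you can read off the drawing, `O=[C:1]=[CH:8]F.FC(F)C[CH:6]=[O:9]>>O=[C:1]1[C@@H:8](F)[C@@H:6](CC(F)F)[O:9]1`: a fluorine and a hydrogen sit on C8, while C6 carries a hydrogen and a methylene group that bears a difluoromethyl group. The step drawn here, read from left to right, is a [2+2] cycloaddition of a ketene with a carbonyl compound to a beta-lactone.

What are the two molecules on the left? `O=[C:1]=[CH:8]F` is a fluoroketene: its central carbon, C1, is double-bonded to the terminal oxygen on one side and to C8 on the other. `[O:9]=[CH:6]CC(F)F` is an aldehyde, with C6 as its carbonyl carbon and O9 as its carbonyl oxygen. And what do you find on the right? `O=[C:1]1[O:9][C@H:6](CC(F)F)[C@@H:8]1F` is a single molecule built around a four-membered ring. The ring atoms, in order, are C1, C8, C6 and O9, and C1 is the carbonyl carbon of the lactone. Which bonds are new? C8-C6 forms between the two carbons, and C1-O9 forms between the ketene's central carbon and the aldehyde's oxygen. What is gone? No atom leaves either partner, but C8-C1 drops to a single bond, and C6-O9 drops to a single bond. C8 and C6 are stereocentres in the product, each with its configuration drawn.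

Only the level of the energy changes: the geometries are those of B3LYP-D3(BJ)/def2-SVP; all energies are electronic energies in the gas phase; reaction energies are differences between the separate, relaxed molecules of the two sides. At B3LYP/def2-SVP this step's reaction energy is -41.3 kcal/mol; at B3LYP-D3(BJ)/def2-SVP it is -45.5 kcal/mol: the reaction energy shifts by -4.2 kcal/mol. For this class (383 counted steps), the same change of level shifts the reaction energy by -5.6 kcal/mol in the median, by -7.2 kcal/mol to -4.3 kcal/mol in eight of ten; this step, one of those counted, lies over that span. For a further step in this class, take 5.6 kcal/mol off its reaction energy at B3LYP/def2-SVP to estimate the one at B3LYP-D3(BJ)/def2-SVP, with a margin of 1.6 kcal/mol, that span's farthest reach from its median; the margin is on the shift between the two levels alone, not on how accurate either level is. For this step the rule yields -41.3 kcal/mol less 5.6 kcal/mol, that is -46.9 kcal/mol, where B3LYP-D3(BJ)/def2-SVP gives -45.5 kcal/mol; 1.4 kcal/mol apart, inside the margin; a step beyond the span's end nearer the median can still lie inside the margin, which is the span's longer side.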